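Before any number, what does the drawing itself vouch for? The 4-chlorophenyl member is `CN=[C:8]=[N:3]C.Clc1ccc([C:4](=[O:6])[OH:9])cc1>>C/N=[C:8](/[NH:3]C)[O:6][C:4](c1ccc(Cl)cc1)=[O:9]`, and the 3-cyanophenyl member is `CN=[C:8]=[N:3]C.N#Cc1cccc([C:4](=[O:6])[OH:9])c1>>C/N=[C:8](/[NH:3]C)[O:6][C:4](c1cccc(C#N)c1)=[O:9]`. In `CN=[C:8]=[N:3]C`, each nitrogen carries a methyl group, and C8 stands between the two nitrogens with no group of its own. On the acid side, C4 carries O6, O9 and an aryl ring, and H9 sits on O9. Two bonds form, N3-H9 and C8-O6, and one breaks, O9-H9.

The one thing changed is the group on C4: a 4-chlorophenyl ring in one member, a 3-cyanophenyl ring in the other. The ring stands on C4, and C4 is bonded to O6 and O9, two atoms that each gain or lose a bond. The chlorine and the cyano group themselves stand on the ring, some bonds away from C4.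

What might that change do? The forecaster reasoned that the substituent would act through the acidity of the carboxyl group. A ring that pulls harder on electrons should make H9 more acidic and should help its transfer to N3. The forecaster judged the meta cyano group to be the stronger puller. It thought that the chlorine would pull less because its lone pairs give some electron density back. The 3-cyanophenyl acid should therefore be the more acidic of the two and should reach the transition state more easily. The forecaster expected the 3-cyanophenyl member to have the lower barrier, and it guessed a definite gap between the two.

Barriers are counted from the separated molecules; unless something else is named they are given in electronic energy, in the gas phase, at ωB97M-V/def2-TZVP//B3LYP-D3(BJ)/def2-SVP. The blind forecast that the 3-cyanophenyl member would have the lower barrier holds: the barrier in electronic energy above the separated molecules at ωB97M-V/def2-TZVP//B3LYP-D3(BJ)/def2-SVP in the gas phase for the 3-cyanophenyl member, 3.8 kcal/mol, is lower than that for the 4-chlorophenyl member, 5.3 kcal/mol. On the size of the difference, the blind forecast of 1.2 kcal/mol for the gap by which the 3-cyanophenyl member would lie below the other, both barriers taken in electronic energy above the separated molecules at ωB97M-V/def2-TZVP//B3LYP-D3(BJ)/def2-SVP in the gas phase, came out 0.3 kcal/mol too small, which counts as a hit. What separates the pair in barrier, stated by itself? The barrier in electronic energy above the separated molecules at ωB97M-V/def2-TZVP//B3LYP-D3(BJ)/def2-SVP in the gas phase of the 4-chlorophenyl member lies 1.5 kcal/mol above that of the 3-cyanophenyl member.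

Next come the bonds themselves, and the terms need fixing: by bond order is meant the Wiberg bond order in the IAO basis, by charge the IAO charge, at B3LYP-D3(BJ)/def2-SVP. The ring stands on C4, and O9 is bonded to C4. The bond to ask about is O9-H9, along with N3-H9, which receives H9. How do those two compare? At the transition state of the 4-chlorophenyl member, O9-H9 and N3-H9 are about equally far along, and O9-H9 and N3-H9 are about equally far along at the transition state of the 3-cyanophenyl member.

That leaves C8-O6, the bond that joins the two molecules. Where does it stand beside the transfer of H9? At the transition state of the 4-chlorophenyl member, C8-O6 is less advanced than N3-H9, and O9-H9 is further along than C8-O6 at the transition state of the 4-chlorophenyl member. The 3-cyanophenyl member comes next: at the transition state of the 3-cyanophenyl member, N3-H9 is further along than C8-O6, and at the transition state of the 3-cyanophenyl member, C8-O6 is less advanced than O9-H9.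

Where does each saddle point stand on the path? The transition state is central in both members. Do the shares and the charges separate the two? The two members are about the same in the share of its change in bond order that N3-H9 has made, the share of its change in bond order that C8-O6 has made, the share of its change in bond order that O9-H9 has made, the charge on N3, the charge on C8, the charge on O6, the charge on O9 and the charge on H9, all at the transition state. And where does the step end? The reaction energy in electronic energy between the separate, relaxed molecules of the two sides at ωB97M-V/def2-TZVP//B3LYP-D3(BJ)/def2-SVP in the gas phase for the 3-cyanophenyl member, -18.5 kcal/mol, and that for the 4-chlorophenyl member, -18.9 kcal/mol, are about the same.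

One check is left: what do the two barriers look like with the method used for the geometries? The barrier in electronic energy above the separated molecules at B3LYP-D3(BJ)/def2-SVP in the gas phase for the 3-cyanophenyl member, -1.7 kcal/mol, is lower than that for the 4-chlorophenyl member, -0.3 kcal/mol.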